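On seeing the structures, the forecaster thought of a ring closure between a charged three-atom unit and a triple bond. The drawn species are these: partner A is `[CH2-:3]/[N+:2](C)=[CH:7]\C#N`, which bears N2, C3 and C7, and partner B is `[CH:8]#[C:9][Si](C)(C)C`, which bears C8 and C9. In partner A the nitrogen N2 carries the formal positive charge and a methyl group, C3 is a methylene end with the formal negative charge, and C7 bears the cyano group. In partner B the carbon C8 carries only hydrogen, while C9 carries the trimethylsilyl group. C3-C8 forms and C7-C9 forms, so a five-membered ring with one nitrogen closes, the N2-C7 double bond becomes a single bond, and the triple bond of partner B is drawn as a double bond in the product `CN1CC=C([Si](C)(C)C)[C@H]1C#N`.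

The forecaster reasoned that C3 should be the readier end of the ylide, because it has no stabilising substituent. It reasoned that C7 would be less eager to bond, because the cyano group stabilises it. The forecaster judged C8 to be the open end of the alkyne and expected C9 to be shielded by its silyl group. From this the forecaster expected a tighter contact at C3-C8 and a wider one at C7-C9 in the transition state. On the barrier, the forecaster argued that the alkyne has no activating group and that the ylide is itself stabilised, so the pairing should be a weak electronic match. The forecaster assumed that the cost of bringing the two molecules together was already paid in the complex, and it reasoned that some further tightening would still add to the climb. The forecaster thought the reaction would release much energy, since two pi bonds would become two sigma bonds and a ring. It nevertheless expected a transition state at the middle of the path.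

The geometry comes before any energy. In the calculation, the path runs in one stage. At the methylene end, the optimised saddle point has C3-C8 measuring 2.27 Å at the transition state. The forecast of 2.25 Å for C3-C8 came out 0.02 Å too short, which counts as a hit. At the cyano-bearing end, the same structure shows C7-C9 measuring 2.66 Å. For this second contact, the forecast of 2.55 Å for C7-C9 came out 0.11 Å too short, which counts as a hit.

The next question is how high the saddle point lies. As a convention, energies are given in free energy (low modes after Grimme, 1 atm) at ωB97M-V/def2-TZVP//B3LYP-D3(BJ)/def2-SVP in the gas phase, unless something else is named, and a barrier is counted from the complex of the two partners. Across the functionals tried on the same geometries, the barrier in free energy (low modes after Grimme, 1 atm) above the complex of the two partners in the gas phase, always with the saddle point and the minima on both sides as optimised at B3LYP-D3(BJ)/def2-SVP, comes to 7.1 kcal/mol at B3LYP-D3(BJ)/def2-SVP, 9.2 kcal/mol at B3LYP/6-31G(d), 8.6 kcal/mol at M06-2X/def2-TZVP, 6.2 kcal/mol at PBE0-D3(BJ)/def2-TZVP and 8.4 kcal/mol at ωB97M-V/def2-TZVP. The reference value of this discussion is an 8.4 kcal/mol barrier in free energy (low modes after Grimme, 1 atm) above the complex of the two partners at ωB97M-V/def2-TZVP//B3LYP-D3(BJ)/def2-SVP in the gas phase. Concerning that height, the blind forecast of 17.0 kcal/mol for the barrier in free energy (low modes after Grimme, 1 atm) above the complex of the two partners at ωB97M-V/def2-TZVP//B3LYP-D3(BJ)/def2-SVP in the gas phase came out 8.6 kcal/mol too high. The ring closure ends with a reaction energy in free energy (low modes after Grimme, 1 atm) between the minima at the two ends of the path at ωB97M-V/def2-TZVP//B3LYP-D3(BJ)/def2-SVP in the gas phase that comes to -59.5 kcal/mol.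

What remains is the place of the saddle point along the path, which is read from bond orders; the bond orders are of Wiberg's kind, in the IAO basis and the charges are IAO charges, at B3LYP-D3(BJ)/def2-SVP. By this count, C3-C8 stands at 27% of its change in bond order at the transition state, and C7-C9 stands at 17% of its change in bond order. Over both contacts, the two forming bonds have made 22% of their change in bond order on average. As to the position, the blind forecast that the transition state would be central does not hold: the transition state is early.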